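Look at the two molecules on the board and start with what sits on the atoms that will react. One partner is `Cl[C:9]1=[CH:1][CH:5]=[CH:4]C1`, a five-membered ring with a diene running C9, C1, C5, C4. Chlorine sits on C9, one end of that diene. The other end, C4, carries a hydrogen. A ring methylene links C9 and C4, so it will end up as a one-carbon bridge. The other partner is `C[C:7]#[C:2]C#N`. Its triple bond joins C7, which bears the methyl group, to C2, which bears the cyano group.

How can these two meet? Each diene end must bond to one alkyne carbon, and you have two ways to pair them. The meta path is `Cl[C:9]1=[CH:1][CH:5]=[CH:4]C1.C[C:7]#[C:2]C#N>>C[C:7]1=[C:2](C#N)[C@@H:4]2C[C@@:9]1(Cl)[CH:1]=[CH:5]2`. Here C9-C7 and C4-C2 form, and the chlorinated carbon ends up next to the carbon with the methyl group. The ortho path is `Cl[C:9]1=[CH:1][CH:5]=[CH:4]C1.C[C:7]#[C:2]C#N>>C[C:7]1=[C:2](C#N)[C@:9]2(Cl)C[C@H:4]1[CH:5]=[CH:1]2`. Here C9-C2 and C4-C7 form, and the chlorinated carbon ends up next to the carbon with the cyano group. The remaining changes are alike on both paths. C1-C5 rises to a double bond, C9-C1 and C5-C4 drop to single bonds, and the old triple bond between C2 and C7 drops to a double bond.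

What did a forecaster make of this fork, seeing the structures alone? The forecaster reasoned that the cyano group would leave the large empty-orbital coefficient of the alkyne on C7. The forecaster reasoned that the chlorine lone pairs would push the large occupied-orbital coefficient of the diene onto C4. It reasoned that matching these two coefficients would join C4 to C7. The forecaster expected that the ortho path would have the lower barrier. It guessed a definite size for the gap as well.

Here is the convention for all that comes: unless the sentence names something else, read every energy as electronic energy at ωB97M-V/def2-TZVP on geometries from B3LYP-D3(BJ)/def2-SVP in the gas phase and every barrier as measured from the separated molecules. What does the calculation give for the two barriers? The blind forecast that the ortho path would have the lower barrier does not hold: the barrier in electronic energy above the separated molecules at ωB97M-V/def2-TZVP//B3LYP-D3(BJ)/def2-SVP in the gas phase on the ortho path, 19.5 kcal/mol, is higher than that on the meta path, 18.4 kcal/mol. As for the gap itself, the blind forecast of 1.8 kcal/mol for the gap by which the ortho path would lie below the other, both barriers taken in electronic energy above the separated molecules at ωB97M-V/def2-TZVP//B3LYP-D3(BJ)/def2-SVP in the gas phase, came out 2.9 kcal/mol too large.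

Where does that leave the fork? The meta path is favoured over the ortho path, of the paths computed, and the barrier in electronic energy above the separated molecules at ωB97M-V/def2-TZVP//B3LYP-D3(BJ)/def2-SVP in the gas phase of the meta path lies 1.1 kcal/mol below that of the ortho path.

Now walk each path to its transition state. At each one the reacting atoms form a ring of six atoms. You need a second convention here: bond orders are Wiberg bond orders in the IAO basis and charges are IAO charges, at B3LYP-D3(BJ)/def2-SVP.

Take the meta path. There C9-C7 stands at 34% of its change in bond order at the meta transition state, and C4-C2 stands at 30% of its change in bond order. How do the two new bonds stand against each other? At the meta transition state, C9-C7 and C4-C2 are about equally far along.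

Now take the ortho path. In the calculation C9-C2 stands at 22% of its change in bond order at the ortho transition state, and C4-C7 stands at 42% of its change in bond order. What does that say about this pair? At the ortho transition state, C9-C2 is less advanced than C4-C7. And where do these saddle points sit along their paths? The transition state is early in both paths.

Next, look at the charges, beginning with the diene ends. The two paths are about the same in the charge on C9 and the charge on C4, all at the transition state. Then move to the two alkyne carbons, C2 with its cyano group and C7 with its methyl group. The ortho saddle point has a charge of -0.13 e on C2 at the ortho transition state and a charge of 0.02 e on C7. The meta saddle point has a charge of -0.12 e on C2 at the meta transition state and a charge of 0.02 e on C7.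

What lies at the far end of each path? The ortho path ends at `CC1=C(C#N)[C@@]2(Cl)C=C[C@@H]1C2`, and the meta path ends at `CC1=C(C#N)[C@H]2C=C[C@]1(Cl)C2`. Compare the two reaction energies: the reaction energy in electronic energy between the separate, relaxed molecules of the two sides at ωB97M-V/def2-TZVP//B3LYP-D3(BJ)/def2-SVP in the gas phase on the ortho path, -37.2 kcal/mol, is higher than that on the meta path, -38.7 kcal/mol.

One question remains for you. How do the barriers look at the level used for the geometries themselves? The barrier in electronic energy above the separated molecules at B3LYP-D3(BJ)/def2-SVP in the gas phase on the ortho path, 13.7 kcal/mol, and that on the meta path, 13.3 kcal/mol, are about the same.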